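Four bonds have to be made or broken in `[CH3:4][OH:1].FC(F)(F)[C:9](C1CCCC1)=[O:6]>>[CH2:4]=[O:1].FC(F)(F)[C@@H:9](C1CCCC1)[OH:6]`: H4-C9 and H1-O6 form, and H4-C4 and O1-H1 break. The step drawn here, read from left to right, is an uncatalysed transfer of two hydrogens from an alcohol to a carbonyl group. The alcohol `[CH3:4][OH:1]` carries H4 on its carbon C4 and H1 on its oxygen O1. The ketone `[O:6]=[C:9](C1CCCC1)C(F)(F)F` has its carbonyl group at C9 and O6, and C9 also bears a trifluoromethyl group and a cyclopentyl substituent. The ring of that substituent counts five carbon atoms.

H4 passes from carbon to carbon, from C4 to C9, and H1 passes from oxygen to oxygen, from O1 to O6. C4 and O1 stay bonded to each other, and so do C9 and O6. No bond between heavy atoms forms or breaks as drawn. Each of the two hydrogens has one old partner and one new one. C4-O1 rises to a double bond, giving `[CH2:4]=[O:1]`, and C9-O6 drops to a single bond, giving `[OH:6][C@H:9](C1CCCC1)C(F)(F)F`. In that drawn alcohol C9 is a stereocentre, with the former H4, O6, the trifluoromethyl group and the ring as its four substituents. The drawing gives the start and the finish; two matters stay open, and the calculation has to speak to both.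

Here the level is B3LYP-D3(BJ)/def2-SVP in the gas phase, energies are told in electronic energy and a barrier is measured from the complex of the two partners, save where something else is named. By bond order is meant the Wiberg bond order in the IAO basis. The hydrogens H4 and H1 are the atoms to watch, each with its old and its new partner. 5% into the stretch of the path in which the bonds change, the electronic energy at B3LYP-D3(BJ)/def2-SVP in the gas phase stands at 9.3 kcal/mol above the complex of the two partners; H4-C9 is 1.93 Å long (bond order 0.05), H1-O6 is 1.68 Å long (0.09), H4-C4 is 1.11 Å long (0.89), O1-H1 is 0.98 Å long (0.78).

Where does the transition state lie? 51% of the stretch of the path in which the bonds change lies before the transition state. For the saddle point of this case, early or late is judged here by the bond orders: on average the four forming and breaking bonds have come 51% of their way at the transition state (early under 40%, late over 60%), which makes it central; the place on the way, in per cent of the stretch, is a second measure. How high is that saddle point? The calculation finds a barrier that comes to 27.8 kcal/mol above the complex of the two partners, in electronic energy at B3LYP-D3(BJ)/def2-SVP in the gas phase. Beside it stands a barrier that comes to 33.0 kcal/mol above the complex of the two partners, in electronic energy at ωB97M-V/def2-TZVP//B3LYP-D3(BJ)/def2-SVP in the gas phase.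

Do the bonds change together or one after the other? Along the path H1-O6 and H4-C9 change together. On the carbon side, H4-C9 reaches half of its change at 51% of the stretch of the path in which the bonds change, and H4-C4 reaches half of its change at 50% of that stretch. On the oxygen side, H1-O6 reaches half of its change at 50% of that stretch, and O1-H1 reaches half of its change at 51% of that stretch. In the calculation, at the transition state, H4-C9, H1-O6, H4-C4 and O1-H1 are about equally far along. As for its course, the path runs in one stage.

The next place to read is again H4 and H1, now with C9 and O6 as their partners. 100% into the stretch of the path in which the bonds change, the electronic energy at B3LYP-D3(BJ)/def2-SVP in the gas phase stands at 11.6 kcal/mol above the complex of the two partners; H4-C9 is 1.11 Å long (bond order 0.84), H1-O6 is 0.98 Å long (0.77), H4-C4 is 1.79 Å long (0.08), O1-H1 is 1.70 Å long (0.09). The point at 100% of that stretch is not the path's end: its energy stands 12.0 kcal/mol above the minimum at the product end of the path. In the calculation the step shows a reaction energy that comes to -0.4 kcal/mol between the minima at the two ends of the path, in electronic energy at B3LYP-D3(BJ)/def2-SVP in the gas phase.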